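The bonds to be made and broken are named by the atom labels of the reaction `[NH:1]=[CH2:5].C/C(O)=[N:7]\[CH:3]=O>>C/C(O)=[N:7]/[CH2:5][NH:1][CH:3]=O`. Two carbon-nitrogen bonds form, a carbon-nitrogen bond breaks and a carbon-nitrogen double bond becomes a single bond: this step and the other members of its class, steps that start from two molecules, taken from a public data set and computed anew, share this pattern of bonds. In the steps of one class the same bonds change and the same ones share an atom; the members have at most 10 non-hydrogen atoms. Both reactants are neutral as drawn, and neither holds a ring. Methanimine has a double bond between N1 and C5, with one hydrogen on N1 and two on C5. The other reactant is an imidic acid: a carbon bearing a methyl group and a hydroxyl group stands double-bonded to N7, and N7 carries a formyl group, whose carbon C3 bears one hydrogen and a doubly bonded oxygen. C5-N7 forms, joining the imine carbon to the imidic nitrogen. N1-C3 forms, joining the imine nitrogen to the formyl carbon. C3-N7 breaks, detaching the formyl group from N7. C5-N1 drops to a single bond in the same step. The reacting atoms N1, C5, N7 and C3 form a ring of four atoms at the saddle point. In the product, C5 is a methylene group linking N7 to N1, and N1 bears one hydrogen and the formyl group. The two barriers told here count from the separated molecules; in this class two molecules meet at the saddle point; all at B3LYP-D3(BJ)/def2-SVP in the gas phase, the geometries and harmonic frequencies too. A barrier with zero-point energy is the electronic barrier plus the change in the energy that vibrations retain at absolute zero. This step's barrier goes from 37.4 kcal/mol in electronic energy to 39.1 kcal/mol with zero-point energy: by +1.7 kcal/mol. Counted over 102 of the class's steps, the correction has a median of +1.2 kcal/mol; the middle four fifths reach from +0.1 kcal/mol to +1.9 kcal/mol; the step told here lies inside that range. The rule to carry over: electronic barrier plus 1.2 kcal/mol gives the barrier with zero-point energy, within 1.1 kcal/mol for at least four in five counted steps. Here: 38.6 kcal/mol by the sum, 39.1 kcal/mol by the calculation: 0.5 kcal/mol apart, inside the margin.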